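`COc1cc[c:6](-[c:1]2[n:9][o:3][c:4](=O)[o:8]2)cc1`

Which bonds change between the labelled atoms of this reaction, and how high is its barrier? On the reacting carbon C1 sits an aryl ring, bound through its ring carbon C6 and bearing a methoxy group para to C6, in the reaction `COc1cc[c:6](-[c:1]2[n:9][o:3][c:4](=O)[o:8]2)cc1>>COc1cc[c:6]([N:9]=[C:1]=[O:8])cc1.O=[C:4]=[O:3]`. As drawn, from left to right, this step is a loss of carbon dioxide from a dioxazolone to an isocyanate (the Lossen type).

The reactant `COc1cc[c:6](-[c:1]2[n:9][o:3][c:4](=O)[o:8]2)cc1` holds a five-membered ring of C1, N9, O3, C4 and O8, with the aryl ring on C1. In that ring C1 stands between N9 and O8, N9 is bonded to O3, and C4 stands between O3 and O8 and carries a carbonyl oxygen outside the ring. That carbonyl oxygen has no label and stays doubly bonded to C4 on both sides of the arrow. The methoxy group and the remaining carbons of the aryl ring are also the same on both sides. No hydrogen atom belongs to any bond that changes, and no drawn structure carries a formal charge.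

Three bonds break: C6-C1, N9-O3 and C4-O8. One bond forms: C6-N9. The two breaks in the ring divide its atoms into two fragments, one of C1, N9 and O8, the other of C4 and O3. C6 is bonded to C1 on the left of the arrow and to N9 on the right. C1-O8 rises to a double bond, and C1 now bears N9 and O8 alone, while N9 bears the aryl ring: this is `COc1ccc(N=C=O)cc1`. O3-C4 rises to a double bond, and C4 now bears its two oxygens alone: this is `O=C=O`.

In this class one molecule passes through the saddle point; level, geometries and harmonic frequencies: B3LYP-D3(BJ)/def2-SVP, gas phase; both barriers count from the reactant at its lowest located minimum. Added here is the change in zero-point energy, the energy that a molecule's vibrations keep even at absolute zero. 41.5 kcal/mol in electronic energy, 38.3 kcal/mol with zero-point energy: a correction of -3.2 kcal/mol. Four in five of 233 counted reactions of the class show a correction from -3.3 kcal/mol to -3.0 kcal/mol, median -3.2 kcal/mol. A margin of 0.2 kcal/mol around the electronic barrier less 3.2 kcal/mol took in at least four in five of these reactions: keep it for a further reaction. Here: 38.3 kcal/mol with the median correction, 38.3 kcal/mol by the calculation: 0.0 kcal/mol apart, inside the margin.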